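When only the group on the methylene beside the aldehyde carbon is swapped, what changes along with the barrier of this ring closure?

What happens in all four members? Take the 2-furyl member as drawn: `CS[c:2]1o[cH:8][cH:9][cH:3]1.c1coc(C[CH:5]=[O:4])c1>>CS[C@@:2]12O[C@@H:8]([CH:9]=[CH:3]1)[C@@H:5](Cc1ccco1)[O:4]2`. The furan `CS[c:2]1[cH:3][cH:9][cH:8]o1` is common to all four, with a methylthio group on C2 and a hydrogen on C8, the carbon at the other side of the ring oxygen. Two bonds form, C8-C5 and C2-O4, so the aldehyde adds across the two outer carbons of the furan. In the product `CS[C@:2]12[CH:3]=[CH:9][C@H:8](O1)[C@@H:5](Cc1ccco1)[O:4]2`, C5-O4 drops to a single bond, C8-C9 drops to a single bond, C3-C2 drops to a single bond, and C9-C3 rises to a double bond. The reacting atoms form a ring of six atoms at the transition state in every member.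

Where do the members differ? Only in the aldehyde: `[O:4]=[CH:5]Cc1ccco1`, `[O:4]=[CH:5]CC(F)F`, `[O:4]=[CH:5]Cc1ccoc1` and `[O:4]=[CH:5]CF`, in that order for the 2-furyl, difluoromethyl, 3-furyl and fluoro members. In each, C5 bears O4, a hydrogen and a methylene, and the group that varies stands on that methylene, two bonds away from C5. The varied atoms all lie outside the ring of reacting atoms. As drawn, the four fall into two pairs. The 2-furyl and 3-furyl members carry a second furan ring, joined through the carbon beside its oxygen in the 2-furyl member and through the carbon one atom along in the 3-furyl member. The difluoromethyl and fluoro members carry fluorine, on a carbon of its own in the difluoromethyl member and directly on the methylene in the fluoro member.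

How high is the climb to the transition state? Unless the sentence names something else, read every energy as electronic energy at ωB97M-V/def2-TZVP on geometries from B3LYP-D3(BJ)/def2-SVP in the gas phase and every barrier as measured from the separated molecules. Beginning with one furyl member and one fluorine-bearing member, the barrier in electronic energy above the separated molecules at ωB97M-V/def2-TZVP//B3LYP-D3(BJ)/def2-SVP in the gas phase for the 2-furyl member, 17.8 kcal/mol, and that for the difluoromethyl member, 18.5 kcal/mol, are about the same. The other two members, again one of each kind, stand side by side next: the barrier in electronic energy above the separated molecules at ωB97M-V/def2-TZVP//B3LYP-D3(BJ)/def2-SVP in the gas phase for the 3-furyl member, 19.4 kcal/mol, is higher than that for the fluoro member, 16.7 kcal/mol. Across all four, the calculation spans a range of 2.7 kcal/mol between the lowest and the highest value of the barrier in electronic energy above the separated molecules at ωB97M-V/def2-TZVP//B3LYP-D3(BJ)/def2-SVP in the gas phase in the series.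

Does the balance between the two sides of the reaction change from member to member? In rising order of the reaction energy in electronic energy between the separate, relaxed molecules of the two sides at ωB97M-V/def2-TZVP//B3LYP-D3(BJ)/def2-SVP in the gas phase: the 2-furyl member, -1.7 kcal/mol, and the fluoro member, -1.6 kcal/mol, and the difluoromethyl member, -1.4 kcal/mol, about the same; the 3-furyl member, 0.2 kcal/mol.

Next come the transition states themselves. The bond orders are of Wiberg's kind, in the IAO basis and the charges are IAO charges, at B3LYP-D3(BJ)/def2-SVP. The transition state is central in all four members. How long is the new carbon-carbon bond at that point? In rising order of the length of C8-C5 at the transition state: the 3-furyl member, 1.72 Å; the 2-furyl member, 1.76 Å, and the fluoro member, 1.76 Å, and the difluoromethyl member, 1.77 Å, about the same.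

Which of the two new bonds has come further? C8-C5 has made 77% of its change in bond order at the transition state of the 3-furyl member, and C2-O4 has made 37% of its change in bond order. For the difluoromethyl member, C8-C5 has made 71% of its change in bond order at the transition state of the difluoromethyl member, while C2-O4 has made 32% of its change in bond order. Turning to the 2-furyl member, C8-C5 has made 73% of its change in bond order at the transition state of the 2-furyl member, and C2-O4 has made 35% of its change in bond order. In the fluoro member, C8-C5 has made 73% of its change in bond order at the transition state of the fluoro member, and C2-O4 has made 35% of its change in bond order.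

How much charge does the carbonyl oxygen carry at the saddle point? The calculation places -0.54 e on O4 at the transition state of the 2-furyl member and -0.55 e on O4 at the transition state of the fluoro member. Beside these stand -0.56 e on O4 at the transition state of the difluoromethyl member and -0.56 e on O4 at the transition state of the 3-furyl member.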